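What does it cost the trifluoromethyl radical to bond to the substrate, and how long is the new bond at the transition state?

The step as drawn is `O1C[C@H]([C:5](=[CH2:3])C1=O)[C@H](/C=C(\C)CC(=O)C=C(C)C)O.F[C:8](F)F>>C/C(CC(C=C(C)C)=O)=C\[C@H](O)[C@H]1[C:5](C(=O)OC1)[CH2:3][C:8](F)(F)F`. As drawn, the step is an attack of a carbon radical on the unsubstituted end of an alkene that bears a carbonyl group.

Which bonds change? One bond forms: C3-C8, the new bond between the methylene carbon C3 and C8, the carbon that carries three fluorine atoms. C3-C5, a double bond in the substrate, drops to a single bond. Nothing is drawn as breaking.

What sits on the reacting atoms? C3 carries two hydrogens. The substrate holds a five-membered ring with an ester group in it. C5 is a member of that ring, bonded to the carbonyl carbon of the ester group and to the ring carbon that bears the side chain. The side chain holds a hydroxyl group, two further carbon-carbon double bonds and a ketone carbonyl, all unchanged on the two sides of the arrow. In the product, C5 is the radical carbon, with three bonds drawn to it.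

How long are the two changing bonds in each structure? The reactant side shows C3-C5 measuring 1.32 Å at the path's start. The transition state shows C3-C8 of length 2.46 Å in the transition state, beside C3-C5 measuring 1.34 Å in the transition state. The product side shows C3-C8 of length 1.51 Å at the path's product end, beside C3-C5 at 1.48 Å at the product end.

How large is the barrier, then? Counting starts at the complex of the two partners, in gas-phase free energy (1 atm, 298 K, low modes after Grimme). OrbMol v2 (a neural network potential) yielded both geometries and energies. For this addition, the calculation gives a barrier that comes to 2.2 kcal/mol. One arrangement and conformer of the partners was followed, and a lower one may exist.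

And what is the energy balance of the step? The computed balance is a reaction energy of -39.7 kcal/mol between the path's two minima. The potential aims to copy ωB97M-V with def2-TZVPD.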